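What is the barrier of the step `c1(OC)ccc([C@@H:7]([CH:2](Cn2cncc2)Cn2ccnc2)[O:3][C:1](=[O:6])C)cc1>>O(C)c1ccc([CH:7]=[C:2](Cn2ccnc2)Cn2ccnc2)cc1.[OH:6][C:1](=[O:3])C`, and how long are C7-O3 and C2-H2 at its transition state? The forecaster could see the structures and the bonds that change, and it could see no number of the calculation. In kind, the step is a loss of acetic acid from an acetate.

In the reactant, C7 bears the para-methoxyphenyl ring, one hydrogen and the acetate oxygen O3. C2 bears H2 and two methylene arms, each joined to an imidazole ring through nitrogen. In the acetate, C1 is double-bonded to O6 and single-bonded to O3. In the products, C7 and C2 share a double bond, and acetic acid carries the former H2 on O6. O6-H2 forms, while C7-O3 and C2-H2 break; C1-O6 drops to a single bond, and O3-C1 and C7-C2 each rise to a double bond.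

The forecaster reasoned that the carbon-oxygen bond would have to heterolyse substantially in the gas phase. It reasoned that the para-methoxyphenyl group should donate strongly into the developing positive charge at C7 and should lower the barrier. The forecaster thought that conjugation of the new double bond with the ring would help slightly. The forecaster judged that the small effects of the two arms on C2 would roughly cancel. From the same charge one would expect an ion-pair-like transition state, with cleavage of C7-O3 running well ahead of proton transfer. C7-O3 should be stretched well beyond its length in a simple alkyl ester. C2-H2 should be only moderately elongated because the proton would not have fully moved to O6 at a point where the cationic centre at C7 had largely formed.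

Now the calculation. The neural network potential OrbMol v2 provided both energies and geometries. The potential aims to copy ωB97M-V/def2-TZVPD. Electronic energies were corrected by a small network trained on similar steps at the potential's target DFT level. Counting starts at the minimum on the reactant side, in gas-phase electronic energy. The step as a whole has an energy of reaction of 4.4 kcal/mol from start to end of the path, the products staying together as one complex. For the climb, the computation gives an activation barrier of 46.2 kcal/mol. The blind forecast of 40.0 kcal/mol for the barrier turned out 6.2 kcal/mol too low. The path was traced from one initial conformer.

The Wiberg bond orders stem from GFN2-xTB. At the transition state, the two breaking bonds show a bond order of 0.28 for C7-O3 in the transition state and a bond order of 0.44 for C2-H2. The new bond to H2 shows a bond order of 0.38 for O6-H2. Around the acetate carbon and between C7 and C2, the same structure has a bond order of 1.37 for C1-O6, a bond order of 1.51 for O3-C1 and a bond order of 1.32 for C7-C2.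

The new bond has O6-H2 measuring 1.29 Å in the transition state, and the acetic acid has O6-H2 at 0.97 Å in the path's last minimum. Now the carbon-oxygen bond. The reactant has C7-O3 at 1.45 Å at the start of the path, and the saddle point has C7-O3 measuring 2.05 Å in the transition state. The forecast of 2.30 Å for C7-O3 came out 0.25 Å too long. Then comes the bond between C2 and H2. The reactant has C2-H2 at 1.09 Å at the start of the path, and the saddle point has C2-H2 at 1.34 Å at the transition state. The forecast of 1.25 Å for C2-H2 was 0.09 Å too short. Electronic energies contain no zero-point energy, while a hydrogen moves in this step.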